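Look at the drawing with me, and start with what sits on each reacting atom: `C[N-:4][N+:9]#[C:8]c1ccc(F)cc1.CO[C:6]#[CH:2]>>CO[c:6]1[c:8](-c2ccc(F)cc2)[n:9][n:4](C)[cH:2]1`. As drawn, from left to right, this step is a 1,3-dipolar cycloaddition of a nitrile imine to an alkyne. What do you find at the two ends of the nitrile imine? N4 carries a methyl group and a formal negative charge, and its neighbour N9 carries a formal positive charge. N9 is triply bonded to C8, and C8 bears a phenyl ring with a fluorine para to the point of attachment. And the alkyne? In `[CH:2]#[C:6]OC`, a triple bond joins C6 and C2; C6 bears a methoxy group through its oxygen, and C2 bears a hydrogen. Which atoms meet? Two bonds form. C8-C6 forms between the carbon with the aryl ring and the carbon with the methoxy group. N4-C2 forms between the methylated nitrogen and the carbon with the hydrogen. What becomes of the triple bonds? C8-N9 and C6-C2, each drawn triple on the left, stand as bonds of a ring on the right. And what do you get? `CO[c:6]1[cH:2][n:4](C)[n:9][c:8]1-c1ccc(F)cc1` is a neutral molecule with a five-membered ring, running C6, C8, N9, N4, C2 and back to C6. Where are the formal charges now? You find none on N4 or N9 on the right. In the product, N9 bears no substituent, and N4 has three neighbours: its methyl group, N9 and C2.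

The structures are the gas-phase ones throughout, and a solvent model is laid on them in single-point calculations; every barrier here is an electronic energy at B3LYP-D3(BJ)/def2-SVP; barriers are heights above the separated molecules. This step's barrier is 3.1 kcal/mol in the gas phase and 4.4 kcal/mol in a conductor-like polarizable continuum model of toluene; the shift with the change of medium is +1.3 kcal/mol. Across the 341 steps counted in this class, a median shift of +1.2 kcal/mol is found, and a span of +0.8 kcal/mol to +1.7 kcal/mol for eight of ten; this step is one of the counted; it lies within that span. With a further step of the class in view, the class's rule gives that step's barrier in the conductor-like model of toluene as the one in the gas phase plus 1.2 kcal/mol, plus or minus 0.5 kcal/mol, the span's greatest distance from the median; no error of a continuum model is in that margin, only the spread of the shift. For the step at hand, 3.1 kcal/mol plus 1.2 kcal/mol gives 4.3 kcal/mol, beside 4.4 kcal/mol computed in the conductor-like model of toluene, so that 0.1 kcal/mol lies between the two, inside the margin; had nothing been added, 1.3 kcal/mol would lie between the two.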